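`C[C:3]([CH3:9])=[CH:2]/[CH:1]=[N:4]/c1cccc(Cl)c1>>C[C:3](=[CH2:9])/[CH:2]=[CH:1]\[NH:4]c1cccc(Cl)c1`

`C[C:3]([CH3:9])=[CH:2]/[CH:1]=[N:4]/C1CC1>>C[C:3](=[CH2:9])/[CH:2]=[CH:1]\[NH:4]C1CC1`

As drawn, from left to right, either reaction is a [1,5] sigmatropic shift of hydrogen from a methyl group, cis to the imine carbon and facing the lone pair of nitrogen, to the nitrogen of a 1-azadiene, giving a dienamine.

The single change between the two structures is the group on N4: a 3-chlorophenyl ring in the 3-chlorophenyl member, a cyclopropyl ring in the cyclopropyl member. The rest of the two drawings is identical. Each reactant has N4 double-bonded to C1, C1 single-bonded to C2, and C2 double-bonded to C3. C3 carries two methyl groups, and one of them, C9, bears H9. In both members H9-N4 forms and H9-C9 breaks. In the same step C9-C3 rises to a double bond, C3-C2 drops to a single bond, C2-C1 rises to a double bond and C1-N4 drops to a single bond. The changed group is bonded directly to N4, the atom that receives H9. Its own atoms take part in no bond that forms or breaks. The 3-chlorophenyl member attaches a six-membered ring to N4 through one ring carbon, with the chlorine meta to that carbon; the cyclopropyl member attaches a three-membered ring through one ring carbon. Each product is a dienamine: N4 bears the former H9, C1 and the changed group, and C9 is a terminal methylene carbon on C3, which keeps its other methyl group.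

A barrier means, for both members, the height above the reactant at its lowest located minimum; at 1.0 kcal/mol or less a gap counts as too close to call; the geometries come from the gas phase for both media; the barriers are given in electronic energy, all of them at B3LYP-D3(BJ)/def2-SVP.

For the 3-chlorophenyl member the barrier in the gas phase is 25.2 kcal/mol, for the cyclopropyl member it is 28.6 kcal/mol; the gap is 3.4 kcal/mol, and the lower barrier is the 3-chlorophenyl member's.

The 3-chlorophenyl member comes to a barrier of 25.4 kcal/mol in a conductor-like polarizable continuum model of toluene, the cyclopropyl member to one of 29.4 kcal/mol, a gap of 4.0 kcal/mol with the 3-chlorophenyl member as the lower.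

Between the gas phase and the conductor-like model of toluene the two barriers move by +0.2 kcal/mol (the 3-chlorophenyl member) and +0.8 kcal/mol (the cyclopropyl member); the cyclopropyl member's barrier less the 3-chlorophenyl member's makes a gap of +3.4 kcal/mol before the change and of +4.0 kcal/mol after, a move of 0.6 kcal/mol.

Among 163 counted pairs that 135 reactions of the class form, a barrier's move has a median size of 0.2 kcal/mol, a gap's move one of 0.2 kcal/mol, and eight of ten gaps move by no more than 0.6 kcal/mol; the order that is called in the gas phase, in 91 pairs, stands in the conductor-like model of toluene in 86, is turned round in none and is too close to call in 5; the class's count takes in this pair too.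

Turning to a further pair of the class, the gap in the gas phase stands for the gap in the conductor-like model of toluene, give or take 0.6 kcal/mol in eight cases of ten; a barrier's own median move, 0.2 kcal/mol, does not exceed a gap's 0.2 kcal/mol; how true the continuum model is lies outside these numbers.

This pair's gap moves by 0.6 kcal/mol, within the allowance of 0.6 kcal/mol; and the order stands: the lower barrier is the 3-chlorophenyl member's in the gas phase and in the conductor-like model of toluene.

How often such an estimate holds was counted on some computed cases of the class; for further cases it may hold less often.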